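`O=[S@:2]1[CH2:8][CH:1]=[CH:3][C@H:7](c2ccc(Br)cc2)[O:6]1`

Read as drawn, every member of this series carries its aryl group on C7, a ring carbon that is also bonded to O6 and to C3. The second carbon that loses a bond is C8, a methylene end attached to S2 and to C1. S2 holds O6, C8 and a doubly bonded oxygen outside the ring, while C1 and C3 share the ring's double bond. The ring as drawn has six atoms: S2, C8, C1, C3, C7 and O6.

The 4-bromophenyl member, `O=[S@]1CC=C[C@H](c2ccc(Br)cc2)O1`, can stand for the whole reaction, `O=[S@:2]1[CH2:8][CH:1]=[CH:3][C@H:7](c2ccc(Br)cc2)[O:6]1>>O=[S:2]=[O:6].Brc1ccc(/[CH:7]=[CH:3]/[CH:1]=[CH2:8])cc1`. Two bonds break, C8-S2 and C7-O6, and sulfur dioxide leaves the aryl-substituted diene. In the fragments, C8-C1 rises to a double bond, C3-C7 rises to a double bond, O6-S2 rises to a double bond, and C1-C3 drops to a single bond. In each member the reacting atoms form a ring of six atoms at the transition state.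

The variation lies on the aryl ring attached to C7. Besides the 4-bromophenyl member, the series holds `COc1cccc([C@@H:7]2[CH:3]=[CH:1][CH2:8][S@@:2](=O)[O:6]2)c1`, `COC(=O)c1ccc([C@@H:7]2[CH:3]=[CH:1][CH2:8][S@@:2](=O)[O:6]2)cc1`, `CC(=O)c1ccc([C@H:7]2[CH:3]=[CH:1][CH2:8][S@:2](=O)[O:6]2)cc1` and `O=[N+]([O-])c1cccc([C@H:7]2[CH:3]=[CH:1][CH2:8][S@:2](=O)[O:6]2)c1`, which are the 3-methoxyphenyl, 4-(methoxycarbonyl)phenyl, 4-acetylphenyl and 3-nitrophenyl members. The substituent never stands on a reacting atom. Three members carry it para to C7: the 4-bromophenyl, 4-(methoxycarbonyl)phenyl and 4-acetylphenyl members. Two carry it meta to C7: the 3-methoxyphenyl and 3-nitrophenyl members. Within the para group, the 4-(methoxycarbonyl)phenyl and 4-acetylphenyl members share a carbonyl group attached directly to the ring.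

From the structures alone, the forecaster reasoned that the carbon-oxygen bond at C7 would be the more advanced of the two breaking bonds. It reasoned that C7 would then carry positive charge. The barrier should therefore depend on how well each aryl ring could support a cation-like carbon at C7. The forecaster judged that the meta methoxy group would be unable to donate directly to C7, yet it thought that this ring was the only one without a clear electron sink. It expected the lowest barrier there. The forecaster expected the 4-bromophenyl member next, with a mild inductive pull partly offset by halogen lone pairs. Both para carbonyl groups would pull density from the benzylic position, and the forecaster thought that the ketone would be the slightly stronger acceptor. The ester member would then sit below the acetyl member. The 3-nitrophenyl ring was expected to be the strongest withdrawer and to give the highest barrier.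

One convention applies to the energies from here on: unless something else is named, an energy here is an electronic energy at ωB97M-V/def2-TZVP on geometries from B3LYP-D3(BJ)/def2-SVP in the gas phase, and a barrier is counted from the reactant at its lowest located minimum.

On the barriers themselves, the blind forecast that the barriers would rise in the order the 3-methoxyphenyl member, the 4-bromophenyl member, the 4-(methoxycarbonyl)phenyl member, the 4-acetylphenyl member and the 3-nitrophenyl member stays open: the calculation does not settle it: in rising order of the barrier in electronic energy above the reactant at its lowest located minimum at ωB97M-V/def2-TZVP//B3LYP-D3(BJ)/def2-SVP in the gas phase: the 3-methoxyphenyl member, 20.7 kcal/mol, and the 4-bromophenyl member, 21.1 kcal/mol, and the 4-(methoxycarbonyl)phenyl member, 21.3 kcal/mol, and the 4-acetylphenyl member, 21.3 kcal/mol, and the 3-nitrophenyl member, 21.7 kcal/mol, about the same. The five values span a range of 1.1 kcal/mol between the lowest and the highest value of the barrier in electronic energy above the reactant at its lowest located minimum at ωB97M-V/def2-TZVP//B3LYP-D3(BJ)/def2-SVP in the gas phase in the series. Beside it stands a range of 0.9 kcal/mol between the lowest and the highest value of the barrier in electronic energy above the reactant at its lowest located minimum at B3LYP-D3(BJ)/def2-SVP in the gas phase in the series.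

What else changes from member to member? A first candidate is the energy separating the two sides of the reaction.

In rising order of the reaction energy in electronic energy between the separate, relaxed molecules of the two sides at ωB97M-V/def2-TZVP//B3LYP-D3(BJ)/def2-SVP in the gas phase: the 4-(methoxycarbonyl)phenyl member, 5.9 kcal/mol, and the 4-acetylphenyl member, 5.9 kcal/mol, and the 3-nitrophenyl member, 6.1 kcal/mol, and the 4-bromophenyl member, 6.2 kcal/mol, and the 3-methoxyphenyl member, 6.5 kcal/mol, about the same.

The remaining quantities belong to the transition state itself, and for these by bond order is meant the Wiberg bond order in the IAO basis, by charge the IAO charge, at B3LYP-D3(BJ)/def2-SVP. As to its position along the path, the transition state is central in all five members.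

The extent of change in the two breaking bonds can be taken member by member. In the calculation, the two breaking bonds have made 50% of their change in bond order on average at the transition state of the 4-bromophenyl member, and the two breaking bonds have made 50% of their change in bond order on average at the transition state of the 3-methoxyphenyl member. For the two carbonyl members, the two breaking bonds have made 51% of their change in bond order on average at the transition state of the 4-(methoxycarbonyl)phenyl member, and the two breaking bonds have made 50% of their change in bond order on average at the transition state of the 4-acetylphenyl member. The meta nitro case completes the set: the two breaking bonds have made 50% of their change in bond order on average at the transition state of the 3-nitrophenyl member.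

A single distance offers a further view of the same structures. The optimised geometries have C8-S2 measuring 2.17 Å at the transition state of the 4-bromophenyl member, C8-S2 measuring 2.17 Å at the transition state of the 3-methoxyphenyl member and C8-S2 measuring 2.18 Å at the transition state of the 4-(methoxycarbonyl)phenyl member. The two remaining members have C8-S2 measuring 2.18 Å at the transition state of the 4-acetylphenyl member and C8-S2 measuring 2.19 Å at the transition state of the 3-nitrophenyl member.

How evenly do the bonds change? The computed values are a synchronicity of 0.85 at the transition state of the 4-bromophenyl member, a synchronicity of 0.84 at the transition state of the 3-methoxyphenyl member and a synchronicity of 0.86 at the transition state of the 4-(methoxycarbonyl)phenyl member. Alongside these come a synchronicity of 0.85 at the transition state of the 4-acetylphenyl member and a synchronicity of 0.86 at the transition state of the 3-nitrophenyl member.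

Some members also have a fact of their own concerning the two breaking bonds. Here, at the transition state of the 3-methoxyphenyl member, C8-S2 is less advanced than C7-O6. At the transition state of the 4-bromophenyl member, C8-S2 is less advanced than C7-O6, and C7-O6 is further along than C8-S2 at the transition state of the 4-acetylphenyl member.

The sulfur atom, which leaves in the sulfur dioxide fragment, gives one more point of contrast between the members. Its values include S2 with a charge of 1.27 e at the transition state of the 4-bromophenyl member, S2 with a charge of 1.26 e at the transition state of the 3-methoxyphenyl member and S2 with a charge of 1.27 e at the transition state of the 4-(methoxycarbonyl)phenyl member. The set closes with S2 with a charge of 1.27 e at the transition state of the 4-acetylphenyl member and S2 with a charge of 1.27 e at the transition state of the 3-nitrophenyl member.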